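`C=[C:1](C)/[N:8]=[N:7]\[CH:6]=O`

C1 is a vinylic carbon: it carries a methyl group and a methylene end, and it is bonded to N8 of an azo unit. At the other end of that unit, N7 is bonded to C6, the carbon of a formyl group, which carries one hydrogen and a doubly bonded oxygen. In the reactant, C1 and C6 are linked only through N8 and N7. The reaction as drawn is `C=[C:1](C)/[N:8]=[N:7]\[CH:6]=O>>C=[C:1](C)[CH:6]=O.[N:7]#[N:8]`. C1-C6 forms, C1-N8 and C6-N7 break, and N8-N7, drawn double in the reactant, is a triple bond in dinitrogen. C1 keeps its methyl group and methylene end, and C6 keeps its hydrogen and oxygen. The reacting atoms C1, N8, N7 and C6 form a ring of four atoms at the transition state.

From the structures one would expect a synchronous four-centre change to be electronically unfavourable. The forecaster reasoned that one carbon-nitrogen bond should therefore yield first. It reasoned that stretching C6-N7 would leave an acyl-like centre stabilised by the adjacent oxygen. The forecaster reasoned that the diazenyl fragment would gain by moving toward dinitrogen. The forecaster assumed that the bond to the vinylic carbon would be the stronger one. It argued that cleavage of C1-N8 would leave a poorly stabilised vinyl centre. The forecaster concluded that C6-N7 should change before C1-N8. The released fragment should then swing toward its partner, and C1-C6 should form as C1-N8 breaks. The forecaster pictured one transition state on a path of two stages: C6-N7 cleavage, then carbon-carbon formation with C1-N8 cleavage and the release of dinitrogen. The forecaster judged that the large bond reorganisation would place the transition state midway along the path. The forecaster reasoned that the driving force of releasing dinitrogen would hold the barrier below that of a simple carbon-nitrogen dissociation. It argued that the forbidden-like geometry and the conjugated carbon-nitrogen bond would still keep the barrier up.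

The calculation follows the path from the reactant end to the product end. For its energies, unless something else is named, an energy here is an electronic energy at B3LYP-D3(BJ)/def2-SVP in the gas phase, and a barrier is counted from the minimum at the reactant end of the path. For its bonds, the bond orders are of Wiberg's kind, in the IAO basis. Where along the path does the energy maximum stand? The transition state comes at 49% of the stretch of the path in which the bonds change. The blind forecast that the transition state would be central holds: judged by how far the bond changes have come, the transition state is central.

What do the two carbon-nitrogen bonds and the new carbon-carbon bond look like there? 49% into the stretch of the path in which the bonds change, the electronic energy at B3LYP-D3(BJ)/def2-SVP in the gas phase stands at 52.2 kcal/mol above the minimum at the reactant end of the path; C1-C6 is 2.07 Å long (bond order 0.38), C1-N8 is 1.97 Å long (0.45), C6-N7 is 1.69 Å long (0.59). C1-N8 is further along than C1-C6 at the transition state.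

The height of that point is the next question. The climb comes out as a 52.2 kcal/mol barrier in electronic energy above the minimum at the reactant end of the path at B3LYP-D3(BJ)/def2-SVP in the gas phase. Beside it stands a 52.8 kcal/mol barrier in electronic energy above the minimum at the reactant end of the path at ωB97M-V/def2-TZVP//B3LYP-D3(BJ)/def2-SVP in the gas phase. The blind forecast of 33.0 kcal/mol for the barrier in electronic energy above the minimum at the reactant end of the path at B3LYP-D3(BJ)/def2-SVP in the gas phase was 19.2 kcal/mol too low.

Do the bonds change in turn, or in one sweep? C1-N8 is half changed at 46% of the stretch of the path in which the bonds change; C6-N7 is half changed at 52% of that stretch; C1-C6 is half changed at 55% of that stretch. For the two carbon-nitrogen bonds, the blind forecast that C6-N7 would change before C1-N8 along the path has the numbers leaning against it: they put C1-N8 ahead, though not by enough on every measure for a firm call. Turning to the course of the whole path, the forecast that the path would run in two stages does not hold: along the path the bonds change in one stage.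

What remains is the state of the same bonds beyond the saddle point. There, 97% into the stretch of the path in which the bonds change, the electronic energy at B3LYP-D3(BJ)/def2-SVP in the gas phase stands at 26.6 kcal/mol below the minimum at the reactant end of the path; C1-C6 is 1.60 Å long (bond order 0.95), C1-N8 is 2.33 Å long (0.04), C6-N7 is 2.24 Å long (0.05). The point at 97% of that stretch is not the path's end: its energy stands 29.1 kcal/mol above the minimum at the product end of the path. The step has a reaction energy of -55.7 kcal/mol in electronic energy between the minima at the two ends of the path at B3LYP-D3(BJ)/def2-SVP in the gas phase.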